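`CN1CCC[C@H]1COc1cncc([C:7](C)=[O:6])c1.[FeH2:5]<-1<-2(<-[C-]#[O+])<-[P:1](CC[NH:8]1CC[P:3]2(C)C)(C)C`

The organic partner is a methyl ketone: its carbonyl carbon C7 holds O6 and a methyl group and is bound to a pyridine ring. A further carbon of that ring carries an ether oxygen, which leads through a methylene group to a saturated five-membered ring with a methylated nitrogen and a stereocentre. The whole step, with the iron complex as its partner, is `CN1CCC[C@H]1COc1cncc([C:7](C)=[O:6])c1.[FeH2:5]<-1<-2(<-[C-]#[O+])<-[P:1](CC[NH:8]1CC[P:3]2(C)C)(C)C>>CN1CCC[C@H]1COc1cncc([C@H:7](C)[O-:6])c1.[FeH+:5]<-1<-2(<-[P:1](CC[NH:8]2CC[P:3]1(C)C)(C)C)<-[C-]#[O+]`. What happens here is the shift of a hydride from a pincer complex of iron to a carbonyl group, as far as the ion pair. In the starting complex Fe5 bears carbon monoxide and an amine pincer with two dimethylphosphino arms. Within the pincer, N8 links through ethane bridges to P1 and P3, and each bridge closes a five-membered ring with Fe5. The metal also holds the hydrogens H5a and H5b, while N8 carries H8. A neural network potential named OrbMol v2 gave coordinates and energies. As drawn, C7-H5b forms, and Fe5-H5b breaks. In the drawing of the finish, C7 holds O6, the former H5b, the methyl group and the pyridine ring, with a negative charge on O6 and a positive charge on Fe5. The pyridine nitrogen and the ether oxygen carry no label and take no part in the drawn changes.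

The drawing leaves some matters open. How do the partners stand at the outset? How far has H5b travelled at the top, and is O6 already in contact with H8? What lengths do the bonds of the metal take there? Does H5b part fully from the metal at the finish?

At the start the two molecules form one complex. Bond lengths at the start and the end are left out, as too few were checked. C7-H5b measures 1.65 Å at the top, and at the top Fe5-H5b is 1.66 Å. At the top O6···H8 measures 1.74 Å, and N8-H8 measures 1.03 Å at the top. At the top O6-C7 stands at 1.25 Å. Fe5-N8 is 2.06 Å at the top, and Fe5-P1 is 2.19 Å at the top. At the top Fe5-P3 reads 2.18 Å, and Fe5-H5a measures 1.54 Å at the top. The step ends at an ion pair, in which O6 is held by H8 on N8. At the end H5b still bridges to Fe5, a contact that is not drawn.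

OrbMol v2 approximates ωB97M-V/def2-TZVPD; a small network taught at this level on similar steps corrected its electronic energies. All three points were computed with paired spins, as a singlet. Counting starts at the starting minimum, in gas-phase electronic energy. The step requires a climb of 6.8 kcal/mol to the saddle point. The start is one located arrangement of the partners, in one conformer, which need not be the lowest. The end lies 1.2 kcal/mol above the start. The finish faces a barrier that comes to 5.6 kcal/mol for the way back. Zero-point energy is missing from the electronic energies, and a hydrogen moves in this step. The earlier and later steps of the cycle were not computed.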